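Reading this as someone who makes molecules, I start with what sits on the reacting atoms in `C[CH:2]=[C:4]=O.BrC=[C:7]=[O:5]>>C[C@H:2]1[C:4](=O)[O:5]/[C:7]1=C/Br`. On the left-hand ketene, C2 carries a methyl group and a hydrogen and is double-bonded to C4, the central carbon, which also holds the ketene oxygen. On the right-hand ketene, C7 is the central carbon and is double-bonded to O5, and the carbon next to C7 carries the bromine and a hydrogen.

As drawn, from left to right, this step is a [2+2] cycloaddition of two ketenes to a 4-alkylidene beta-lactone (the diketene type).

Comparing the two sides, C2-C7 and C4-O5 are the two new bonds. C2-C4 drops to a single bond, and C7-O5 drops to a single bond. A four-membered ring closes in the product. The carbon with the bromine stays double-bonded to C7, now outside the ring, and the oxygen on C4 stays a carbonyl oxygen.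

The saddle point and the minima on both sides were optimised at B3LYP-D3(BJ)/def2-SVP. The other two levels here are single points on those geometries. How high is the barrier to this ring closure, and how far does the number differ from level to level?

The level is B3LYP-D3(BJ)/def2-SVP in the gas phase and the energies are given in electronic energy, unless something else is named; a barrier is counted from the separated molecules. Starting from the level of the geometry, the calculation arrives at a 14.9 kcal/mol barrier in electronic energy above the separated molecules at B3LYP-D3(BJ)/def2-SVP in the gas phase. The second level supplies a 19.3 kcal/mol barrier in electronic energy above the separated molecules at B3LYP/6-31G(d)//B3LYP-D3(BJ)/def2-SVP in the gas phase. The third level brings an 11.8 kcal/mol barrier in electronic energy above the separated molecules at PBE0-D3(BJ)/def2-SVP//B3LYP-D3(BJ)/def2-SVP in the gas phase.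

Now the reaction energies, for anyone weighing the product against the two ketenes. The level of the geometry yields a reaction energy in electronic energy between the separate, relaxed molecules of the two sides at B3LYP-D3(BJ)/def2-SVP in the gas phase that comes to -34.8 kcal/mol. Next comes a reaction energy in electronic energy between the separate, relaxed molecules of the two sides at B3LYP/6-31G(d)//B3LYP-D3(BJ)/def2-SVP in the gas phase that comes to -32.0 kcal/mol. The third entry is a reaction energy in electronic energy between the separate, relaxed molecules of the two sides at PBE0-D3(BJ)/def2-SVP//B3LYP-D3(BJ)/def2-SVP in the gas phase that comes to -42.5 kcal/mol.

That leaves the gaps in the barrier, each one counted against the level of the geometry. For the second level, in electronic energy in the gas phase, the change from B3LYP-D3(BJ)/def2-SVP to B3LYP/6-31G(d)//B3LYP-D3(BJ)/def2-SVP raises the barrier, counted from the separated molecules, by 4.3 kcal/mol. For the third, in electronic energy in the gas phase, the change from B3LYP-D3(BJ)/def2-SVP to PBE0-D3(BJ)/def2-SVP//B3LYP-D3(BJ)/def2-SVP lowers the barrier, counted from the separated molecules, by 3.1 kcal/mol.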